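`CC(C)O[C@@H:1]1[C:8](C)=[CH:3][S:6]1>>CC(C)O/[CH:1]=[C:8](\C)[CH:3]=[S:6]`

`C[C:8]1=[CH:3][S:6][C@H:1]1c1cccnc1>>C/[C:8]([CH:3]=[S:6])=[CH:1]\c1cccnc1`

As drawn, from left to right, either reaction is a four-electron ring opening of a 2H-thiete.

One change separates the two structures: the group on C1. In the isopropoxy member, C1 carries an isopropoxy group, bound through its oxygen; in the 3-pyridyl member, C1 carries a 3-pyridyl ring, bound through a ring carbon. The rest is the same in both. Each reactant is a four-membered ring of one sulfur and three carbons, with one double bond in the ring. Walking round it: S6 is bonded to C1 and C3, C1 to C8, and C3 to C8 through the double bond. C8 bears a methyl group, C3 a hydrogen, and C1 a hydrogen beside the changed group.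

In both reactions one bond breaks, S6-C1, and the ring opens; no new bond forms between atoms that were apart. S6-C3 rises to a double bond, C8-C1 rises to a double bond, and C3-C8 drops to a single bond. The changed group sits directly on C1, an atom that loses a bond in the opening. Each product is an open chain: C3 is a thioaldehyde carbon, double-bonded to S6 and attached to C8, and C8 bears the methyl group and is double-bonded to C1, which still carries the isopropoxy group or the 3-pyridyl ring.

At 1.0 kcal/mol or less a gap counts as too close to call; the numbers compared are electronic energies at B3LYP-D3(BJ)/def2-SVP; the energies in both media rest on the geometries optimised in the gas phase; the zero of both barriers is the reactant at its lowest located minimum. The isopropoxy member comes to a barrier of 8.8 kcal/mol in the gas phase, the 3-pyridyl member to one of 19.2 kcal/mol: the isopropoxy member has the lower barrier, by 10.4 kcal/mol. The isopropoxy member's barrier stands at 6.4 kcal/mol and the 3-pyridyl member's at 17.6 kcal/mol in a conductor-like polarizable continuum model of acetonitrile; the isopropoxy member's is the lower by 11.2 kcal/mol. Set against the gas phase, the conductor-like model of acetonitrile moves the isopropoxy member's barrier by -2.4 kcal/mol and the 3-pyridyl member's by -1.6 kcal/mol; taken as the 3-pyridyl member's barrier less the isopropoxy member's, the gap is +10.4 kcal/mol in the gas phase and +11.2 kcal/mol in the conductor-like model of acetonitrile, a move of 0.8 kcal/mol. For the 114 pairs counted in this class, which 91 reactions make up, by size, the median move is 1.2 kcal/mol for a barrier and 0.4 kcal/mol for a gap, and eight gaps of ten move by 0.9 kcal/mol or less; 72 of the pairs have a gap that is called in the gas phase: in the conductor-like model of acetonitrile the order is kept in 67 of these, turned round in none and too close to call in 5; the count takes in this pair too. For a further pair of this class, the gap in the gas phase carries over to the conductor-like model of acetonitrile as it is, within 0.9 kcal/mol in eight cases of ten; a single barrier is another matter: its median move, 1.2 kcal/mol, is at least twice the gap's, 0.4 kcal/mol; how true the continuum model is lies outside these numbers. Worked on this pair: a move of 0.8 kcal/mol, within the allowance of 0.9 kcal/mol; and the order stands: the lower barrier is the isopropoxy member's in the gas phase and in the conductor-like model of acetonitrile.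

How often such an estimate holds was counted on some computed cases of the class; for further cases it may hold less often.

The gas-phase barriers are better taken from ωB97M-V/def2-TZVP, which on the same geometries gives 14.4 kcal/mol for the isopropoxy member and 26.5 kcal/mol for the 3-pyridyl member.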